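Before any calculation, a forecaster has the drawn structures and the bonds that change; it has no energy, no length and no charge. The reaction as drawn is `COC(=O)[C:6](S(C)(=O)=O)=[N+:9]=[N-:1].FC(F)(F)C[C:4]#[CH:3]>>COC(=O)[C@@:6]1(S(C)(=O)=O)[N:9]=[N:1][C:4](CC(F)(F)F)=[CH:3]1`. The step drawn here, read from left to right, is a 1,3-dipolar cycloaddition of a diazo compound to an alkyne. Partner A is `COC(=O)[C:6](=[N+:9]=[N-:1])S(C)(=O)=O`, which bears N1, C6 and N9, and partner B is `[CH:3]#[C:4]CC(F)(F)F`, which bears C3 and C4.

In partner A, C6 carries an ester group and a methylsulfonyl group and is joined to N9, which is joined to the terminal N1. In partner B, C3 is the terminal carbon of the triple bond, and C4 carries a trifluoroethyl group. Two bonds form, C6-C3 and N1-C4, and a ring of five atoms closes from C6, N9, N1, C4 and C3. C6-N9 drops to a single bond, and C3-C4 drops to a double bond. C6 ends as a ring atom that still bears both of its groups.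

The forecaster reasoned that the ester and methylsulfonyl groups would stabilise the diazo compound and lower its frontier orbitals. It thought that these groups would make partner A a sluggish partner. The trifluoromethyl group of partner B was thought to pull electron density out of the alkyne. The forecaster concluded that neither partner was activated toward the other. The barrier should then be high. The forecaster argued that C6-C3 would join the softer termini with the larger coefficients. It expected that bond to be the shorter of the two at the transition state. N1-C4 should stay longer with the substituted C4 as its partner. The forecaster pictured both bonds as unfinished at the transition state. It judged that the transition state should sit midway along the path.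

The calculation can now speak to these points one at a time, beginning with the kind of path. The optimised saddle point has a single imaginary frequency of 458i cm-1, and the path runs in one stage.

The energy of the climb is the next question. What follows is electronic energy at ωB97M-V/def2-TZVP on geometries from B3LYP-D3(BJ)/def2-SVP in the gas phase wherever nothing else is named, with each barrier counted from the complex of the two partners. One figure for the climb is a 14.7 kcal/mol barrier in electronic energy above the separated molecules at B3LYP-D3(BJ)/def2-SVP in the gas phase. Next comes a 27.2 kcal/mol barrier in electronic energy above the complex of the two partners at ωB97M-V/def2-TZVP//B3LYP-D3(BJ)/def2-SVP in the gas phase. The blind forecast of 22.0 kcal/mol for the barrier in electronic energy above the complex of the two partners at ωB97M-V/def2-TZVP//B3LYP-D3(BJ)/def2-SVP in the gas phase came out 5.2 kcal/mol too low.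

What does it cost to bring each partner into its shape at the saddle point? The electronic distortion energy of partner B at B3LYP-D3(BJ)/def2-SVP in the gas phase, 9.5 kcal/mol, is smaller than that of partner A, 21.5 kcal/mol. Against this cost stands an electronic interaction energy of -16.4 kcal/mol between the two distorted partners at the transition state at B3LYP-D3(BJ)/def2-SVP in the gas phase. The overall step comes to a reaction energy in electronic energy between the minima at the two ends of the path at ωB97M-V/def2-TZVP//B3LYP-D3(BJ)/def2-SVP in the gas phase that comes to -38.9 kcal/mol.

Geometry comes next, with the forming bonds taken one at a time. The saddle point has a C6-C3 distance of 2.19 Å at the transition state. The forecast of 2.25 Å for C6-C3 came out 0.06 Å too long, which counts as a hit. For the other forming bond, the structure has an N1-C4 distance of 2.26 Å. The forecast of 2.45 Å for N1-C4 came out 0.19 Å too long. The closed ring has a C6-C3 distance of 1.48 Å at the product end of the path and an N1-C4 distance of 1.43 Å.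

How far have the bonds come at the saddle point? By bond order is meant the Wiberg bond order in the IAO basis, by charge the IAO charge, at B3LYP-D3(BJ)/def2-SVP. The two new bonds show a C6-C3 bond order of 0.32 at the transition state and an N1-C4 bond order of 0.27. C6-C3 has made 31% of its change in bond order, and N1-C4 has made 25% of its change in bond order. The calculation assigns the structure a synchronicity of 0.90 at the transition state. The bonds already present in the partners answer the same question from the other side, with a C6-N9 bond order of 1.25 at the transition state, a C3-C4 bond order of 2.52 and an N9-N1 bond order of 2.31. Charge moves between the partners as well: partner A has given up 0.05 e of charge at the transition state, and partner B has taken up 0.05 e of charge at the transition state. The two forming bonds have made 28% of their change in bond order on average at the transition state. The blind forecast that the transition state would be central does not hold: this is an early transition state.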